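`O=C(c1cccc([C:5]#[N+:7][S-:6])c1)C(F)(F)F.C[CH:9]=[CH2:2]>>C[C@H:9]1[S:6][N:7]=[C:5](c2cccc(C(=O)C(F)(F)F)c2)[CH2:2]1`

`O=C(c1cccc([C:5]#[N+:7][S-:6])c1)C(F)(F)F.CO[CH:9]=[CH2:2]>>CO[C@H:9]1[S:6][N:7]=[C:5](c2cccc(C(=O)C(F)(F)F)c2)[CH2:2]1`

Each of the two reactions drawn here, read from left to right, is a 1,3-dipolar cycloaddition of a nitrile sulfide to an alkene.

The one change between the two structures is the group on C9 of the alkene: a methyl group in the methyl member, and a methoxy group, joined through its oxygen, in the methoxy member. The alkene is propene in the methyl member and methyl vinyl ether in the methoxy member. The changed group sits directly on an atom that gains a bond in the reaction.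

The other partner is the same in both: a nitrile sulfide, with C5 triply bonded to N7 and N7 bonded to S6, drawn with a plus charge on N7 and a minus charge on S6. C5 is attached to a benzene ring, and that ring carries a trifluoroacetyl group in the meta position, a ketone with a trifluoromethyl group on its carbonyl carbon. As drawn, none of the bonds in that ketone change.

In both reactions two bonds form: C5-C2 joins the nitrile carbon to the methylene end of the alkene, and S6-C9 joins the sulfur to the substituted end. C2-C9 drops to a single bond, and C5-N7, drawn triple in the reactant, is drawn double in the product. Every atom of both partners ends up in the product.

Each product is a five-membered ring of S6, N7, C5, C2 and C9, with the sulfur-nitrogen bond carried over from the nitrile sulfide. C5 still bears the aryl ring, C2 is a methylene, and C9 is a stereocentre bearing hydrogen, S6, C2 and the methyl or methoxy group.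

The level B3LYP-D3(BJ)/def2-SVP and the gas phase hold for every barrier here; a barrier means, for both members, the height above the separated molecules; both kinds of energy rest on the geometries computed at B3LYP-D3(BJ)/def2-SVP, and the harmonic frequencies are computed there too; gaps of 1.0 kcal/mol or less are left uncalled; the zero-point-corrected energy is the electronic energy plus the zero-point energy of the harmonic vibrations.

In electronic energy the barrier is 3.6 kcal/mol for the methyl member and 2.3 kcal/mol for the methoxy member, a gap of 1.3 kcal/mol with the methoxy member as the lower.

The methyl member comes to a barrier of 4.7 kcal/mol in the zero-point-corrected energy, the methoxy member to one of 2.8 kcal/mol; the methoxy member's is the lower by 1.9 kcal/mol.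

The methyl member's barrier moves by +1.1 kcal/mol from electronic energy to the zero-point-corrected energy, the methoxy member's by +0.5 kcal/mol; the gap, the methoxy member's barrier less the methyl member's, goes from -1.3 kcal/mol to -1.9 kcal/mol: a move of 0.6 kcal/mol.

For the 522 pairs counted in this class, which 364 reactions make up, barriers move by 1.1 kcal/mol in the median, gaps by 0.1 kcal/mol, each taken without its sign; in eight of ten pairs the gap moves by 0.3 kcal/mol at most; of the 284 pairs whose gap is called in electronic energy, the order is kept in the zero-point-corrected energy by 270, turned round by none and too close to call for 14; the count holds this pair too.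

For a further pair of this class, the gap in electronic energy carries over to the zero-point-corrected energy as it is, within 0.3 kcal/mol in eight cases of ten; against a gap's 0.1 kcal/mol, a barrier's own median move is 1.1 kcal/mol: twice as much or more; these numbers are on the change of the kind of energy alone, not on how true the harmonic treatment is.

Here the gap moves by 0.6 kcal/mol and so lies beyond the 0.3 kcal/mol that eight of ten keep; the pair's order holds: the methoxy member has the lower barrier in electronic energy and in the zero-point-corrected energy.

How often such an estimate holds was counted on some computed cases of the class; for further cases it may hold less often.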